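Student: Can you take me through this step, beginning with what the structures show?

Tutor: Gladly, and we start with the groups at the reacting atoms, as drawn here: `CCCc1ccc[n:7][c:4]1[N:5]=[N+:2]=[N-:6]>>CCCc1ccc[n:7]2[c:4]1[n:5][n:2][n:6]2`.

As drawn, from left to right, this step is an azide-tetrazole ring closure.

On the left stands a pyridine ring whose nitrogen is N7. The ring carbon beside it, C4, carries the azide group, a chain of three nitrogens attached to C4 through N5, with N2 in the middle and N6 at the free end. N2 bears a formal positive charge and N6 a formal negative charge. The other ring carbon next to C4 carries an unbranched propyl group. N7 has two ring neighbours and no third partner.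

On the right stands a single neutral molecule with two fused rings. The new bond is N7-N6, which joins the free end of the chain to the ring nitrogen, and no bond is drawn as gone. N7 now has three partners: its two ring neighbours and N6. The formal charges on N2 and N6 are absent from the product. The new ring has five members, four of them nitrogen, and it is fused to the six-membered ring.

Reaction energies are differences between the reactant and the product, each at its lowest located minimum; electronic energies in the gas phase are used throughout; one set of geometries, optimised at B3LYP-D3(BJ)/def2-SVP, serves both levels.

This step's reaction energy is -0.4 kcal/mol at B3LYP-D3(BJ)/def2-SVP and -6.2 kcal/mol at ωB97M-V/def2-TZVP, a shift of -5.8 kcal/mol.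

Over 401 counted steps of this class, the shift has a median of -5.7 kcal/mol, eight of ten from -6.2 kcal/mol to -5.1 kcal/mol; this step is among those counted and lies inside that span.

For a further step in this class, the estimate of the reaction energy at ωB97M-V/def2-TZVP is the value at B3LYP-D3(BJ)/def2-SVP less 5.7 kcal/mol, allowing 0.6 kcal/mol, as far as that span reaches from the median; the margin tells how well the one level can stand in for the other in this class, not how accurate either is.

For this step the rule yields -0.4 kcal/mol less 5.7 kcal/mol, that is -6.1 kcal/mol; at ωB97M-V/def2-TZVP the calculation gives -6.2 kcal/mol, 0.1 kcal/mol away, inside the margin.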